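The bonds to break in `C[C:5]1=[C:10](c2ccc(C#N)cc2)[O:7][C:6](=[O:4])[C:2]1=[O:8]>>C[C:5]([C:10](c1ccc(C#N)cc1)=[O:7])=[C:2]=[O:8].[C-:6]#[O+:4]` are O7-C6 and C6-C2, and nothing forms between atoms that start apart.

As drawn, from left to right, this step is a loss of carbon monoxide from a furan-2,3-dione to an alpha-oxoketene.

Reading the reactant: the ring has five atoms, C5, C10, O7, C6 and C2 in that sequence, with C2 joined back onto C5. C5 carries the methyl group and a double bond to C10. C10 carries the aryl group, a phenyl ring with a cyano group para to its point of attachment, and a single bond to the ring oxygen O7. O7 links C10 to C6, and C6 carries O4 as an exocyclic carbonyl oxygen, so these atoms make up a cyclic ester. C6 is bonded directly to C2, and C2 carries O8 as a ketone carbonyl, which puts two carbonyl carbons side by side in the ring.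

Cutting O7-C6 and C6-C2 takes C6 and O4 out as one unit and opens the ring. C6-O4 rises to a triple bond, and that pair is carbon monoxide, `[C-:6]#[O+:4]`, drawn with a formal minus on C6 and a formal plus on O4. O7-C10 rises to a double bond, so the former ring oxygen is now a ketone oxygen on C10. C5-C10 drops to a single bond. C2-C5 rises to a double bond. C2 now has just two neighbours, C5 and O8, each joined by a double bond: this is the ketene end of `CC(=C=O)C(=O)c1ccc(C#N)cc1`. The methyl group, the aryl ring and the cyano group stand on no list of changing bonds.

Counted from the reactant at its lowest located minimum; in this class one molecule passes through the saddle point; all at B3LYP-D3(BJ)/def2-SVP in the gas phase, the geometries and harmonic frequencies too.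

Added here is the change in zero-point energy, the energy that a molecule's vibrations keep even at absolute zero.

The barrier goes from 34.9 kcal/mol in electronic energy to 32.0 kcal/mol with zero-point energy: by -2.9 kcal/mol.

In the 313 reactions counted for this class the median correction is -2.8 kcal/mol, four in five from -3.0 kcal/mol to -2.5 kcal/mol.

Taking 2.8 kcal/mol off the electronic barrier of each of these reactions gave the one with zero-point energy to within 0.3 kcal/mol in at least four cases in five: the margin to keep.

Here: 34.9 kcal/mol less 2.8 kcal/mol leaves 32.1 kcal/mol, against 32.0 kcal/mol computed: 0.1 kcal/mol apart, inside the margin.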